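`CC(=O)[C:8]([CH:5]=[CH2:3])=[CH2:9].N#Cc1cccc([CH:6]=[O:2])c1`

Let us start with what stands on the board. An acetyl group sits on C8 of the diene `C=CC(=C)C(C)=O`, and the partner is the aldehyde `N#Cc1cccc(C=O)c1`, with a cyano group on its ring. We draw the whole step as `CC(=O)[C:8]([CH:5]=[CH2:3])=[CH2:9].N#Cc1cccc([CH:6]=[O:2])c1>>CC(=O)[C:8]1=[CH:5][CH2:3][O:2][C@H:6](c2cccc(C#N)c2)[CH2:9]1`. C9-C6 forms and C3-O2 forms, and a ring of six atoms closes in the product. C8-C5 rises to a double bond there, while C9-C8, C5-C3 and C6-O2 each drop to a single bond. The bromo member is the same drawing with one change: `Br[C:8]([CH:5]=[CH2:3])=[CH2:9].N#Cc1cccc([CH:6]=[O:2])c1>>N#Cc1cccc([C@@H:6]2[CH2:9][C:8](Br)=[CH:5][CH2:3][O:2]2)c1`. Bromine stands on C8 in place of the acetyl group. C8 forms no new bond itself, but it is bonded to C9, and C9 is one end of C9-C6. The changed group sits next to an atom that takes a new bond.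

What does a forecaster make of these drawings? The forecaster reasoned that the cyano group would make the aldehyde electron-poor. It reasoned that electrons should flow from the diene into the carbonyl. The barrier should then depend on how well C9 can push density toward C6. The forecaster expected the acetyl group to drain the diene and to deplete C9 in particular. Bromine should be only mildly withdrawing, and the bromo diene should stay close to a plain diene. The forecaster concluded that the bromo member would have the lower barrier, and it guessed a size for the gap between the two.

Unless something else is named, barriers are counted from the separated molecules and given in electronic energy, in the gas phase, at ωB97M-V/def2-TZVP//B3LYP-D3(BJ)/def2-SVP. On the ranking of the two barriers, the blind forecast that the bromo member would have the lower barrier does not hold: the barrier in electronic energy above the separated molecules at ωB97M-V/def2-TZVP//B3LYP-D3(BJ)/def2-SVP in the gas phase for the bromo member, 22.4 kcal/mol, is higher than that for the acetyl member, 19.0 kcal/mol. The blind forecast of 2.5 kcal/mol for the gap by which the bromo member would lie below the other, both barriers taken in electronic energy above the separated molecules at ωB97M-V/def2-TZVP//B3LYP-D3(BJ)/def2-SVP in the gas phase, came out 5.9 kcal/mol too large. Read from one member to the other, the barrier in electronic energy above the separated molecules at ωB97M-V/def2-TZVP//B3LYP-D3(BJ)/def2-SVP in the gas phase of the acetyl member lies 3.4 kcal/mol below that of the bromo member.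

Now we turn to the two transition states. Each is endo, with the reacting atoms in a ring of six. Bond orders are Wiberg bond orders in the IAO basis and charges are IAO charges, at B3LYP-D3(BJ)/def2-SVP. The change on C8 sends us to C9-C6 on the neighbouring atom, and then to C3-O2 at the other end of the diene. The two members are about the same in the C9-C6 distance, the C3-O2 distance, the charge on C3, the charge on C6 and the charge on O2, all at the transition state. As for where each saddle point sits on the path, the transition state is central in both members. The atom beside the changed group remains: the charge on C9 at the transition state of the acetyl member, -0.27 e, is more positive than that at the transition state of the bromo member, -0.30 e. Then we look at where the step ends: the reaction energy in electronic energy between the separate, relaxed molecules of the two sides at ωB97M-V/def2-TZVP//B3LYP-D3(BJ)/def2-SVP in the gas phase for the acetyl member, -30.8 kcal/mol, is lower than that for the bromo member, -26.6 kcal/mol. A second pair of barriers goes on the board: the barrier in electronic energy above the separated molecules at B3LYP-D3(BJ)/def2-SVP in the gas phase for the bromo member, 16.9 kcal/mol, is higher than that for the acetyl member, 13.5 kcal/mol.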